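`COc1ccc([C@@H:2]2[N:8]=[C:5](OC)[CH2:3]2)cc1`

This case concerns a four-membered ring of one nitrogen and three carbons. C2 carries a hydrogen and an aryl ring with a methoxy group in the para position, and it is the one stereocentre of the starting structure. Its neighbours in the ring are N8 and the methylene carbon C3. Across the ring from C2 stands C5, which carries a second methoxy group, bound through oxygen, and which is joined to N8 by the ring's one double bond. C3 carries nothing beyond its two hydrogens and links C2 to C5. The reaction as drawn, with its atoms labelled, is `COc1ccc([C@@H:2]2[N:8]=[C:5](OC)[CH2:3]2)cc1>>COc1ccc(/[CH:2]=[N:8]/[C:5](OC)=[CH2:3])cc1`.

Read side against side, the two structures are isomers. No hydrogen moves, and neither side bears a formal charge. On the right the ring is gone: the four atoms form an open chain in the order C2, N8, C5, C3. At one end of that chain, C2 keeps its hydrogen and its aryl ring and stands in a double bond to N8; the stereocentre is gone. The drawn geometry at this double bond places the aryl ring and C5 trans. At the other end, C3 is a terminal methylene in a double bond to C5, which still holds its methoxy group. The single bond C5-N8 joins the two double bonds, so the chain is a conjugated system of four atoms with nitrogen in the second position. C3-C2 breaks, and the three other changes are changes of bond order among the same four atoms. Each end of the broken ring bond ends up in a double bond: C3 to C5 and C2 to N8.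

Each number in a solvent rests on single points at the gas-phase geometries, in electronic energy at B3LYP-D3(BJ)/def2-SVP, and is set against the gas phase; the barrier is counted from the minimum at the reactant end of the path; up to 0.5 kcal/mol counts as about the same. In the calculation, this step has a barrier of 27.2 kcal/mol in the gas phase. For acetonitrile, the conductor-like model raises the barrier by 0.5 kcal/mol; SMD raises it by 1.3 kcal/mol: the first counts as about the same as in the gas phase. For toluene, the conductor-like model raises the barrier by 0.2 kcal/mol; SMD raises it by 0.9 kcal/mol: the first counts as about the same as in the gas phase. In the conductor-like model the barrier comes out about the same in acetonitrile and in toluene: 0.3 kcal/mol apart. The charges are IAO charges. The labelled atoms are C2, the ring carbon bearing the aryl group; C3, the methylene carbon; C5, the carbon bearing the methoxy group; and N8, the ring nitrogen: at them C3-C2 breaks, C3-C5 rises to a double bond, N8-C2 rises to a double bond and C5-N8 drops to a single bond. At the transition state the labelled atoms bear 0.14 e more charge, signs aside, than at the reactant end of the path. In every 100 steps computed alike whose labelled atoms bear over 0.10 e more charge, signs aside, at the transition state, acetonitrile in the conductor-like model lowers the barrier in 62, raises it in 17 and leaves it about the same in 21: this step belongs to the 21 with about the same barrier; in SMD acetonitrile raises this step's barrier.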